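`Cl[C:2](=[CH2:5])[CH:8]=[O:1].C1C[CH:9]=[CH:3]O1`

Question: what does exchanging chlorine for fluorine on C2 of the enal do to the barrier of its cycloaddition with the cyclic enol ether, and what does each transition state look like?

Start from the drawn structures. The chloro member is `Cl[C:2](=[CH2:5])[CH:8]=[O:1].C1C[CH:9]=[CH:3]O1>>Cl[C:2]1=[CH:8][O:1][C@H:9]2CCO[C@H:3]2[CH2:5]1` and the fluoro member is `F[C:2](=[CH2:5])[CH:8]=[O:1].C1C[CH:9]=[CH:3]O1>>F[C:2]1=[CH:8][O:1][C@@H:9]2CCO[C@@H:3]2[CH2:5]1`. In each, the enal offers the chain O1, C8, C2, C5, and the five-membered ring `[CH:9]1=[CH:3]OCC1` offers the double bond between C3 and C9. C5-C3 forms and O1-C9 forms, which gives a new six-membered ring fused to the old one. The halogen sits on C2, an inner atom of the chain. C2 receives no new bond, yet it is directly joined to C5, the methylene end that does. The ring oxygen of the partner is attached to C3.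

The forecaster reasoned that the enal takes up electron density from the enol ether, and that a halogen leaving the enal poorer in electrons should help the reaction. It thought that fluorine would give lone-pair density back into the neighbouring carbon well, and that this would blunt the enal's appetite for electrons. Chlorine was thought to give back much less while still pulling through the single bond. Chlorine's polarizability should also help, in the forecaster's view. The forecaster expected the chloro member to have its barrier below that of the fluoro member, by a stated gap.

A word on conventions: what follows is electronic energy at ωB97M-V/def2-TZVP on geometries from B3LYP-D3(BJ)/def2-SVP in the gas phase wherever nothing else is named, with each barrier counted from the separated molecules. On which member: the blind forecast that the chloro member would have the lower barrier holds: the barrier in electronic energy above the separated molecules at ωB97M-V/def2-TZVP//B3LYP-D3(BJ)/def2-SVP in the gas phase for the chloro member, 25.0 kcal/mol, is lower than that for the fluoro member, 27.9 kcal/mol. The blind forecast of 2.0 kcal/mol for the gap by which the chloro member would lie below the other, both barriers taken in electronic energy above the separated molecules at ωB97M-V/def2-TZVP//B3LYP-D3(BJ)/def2-SVP in the gas phase, came out 0.9 kcal/mol too small, which counts as a hit. Stated from one member to the other, the barrier in electronic energy above the separated molecules at ωB97M-V/def2-TZVP//B3LYP-D3(BJ)/def2-SVP in the gas phase of the fluoro member lies 2.9 kcal/mol above that of the chloro member.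

Now the saddle points, both endo, with the reacting atoms in a ring of six. For what follows, the bond orders are of Wiberg's kind, in the IAO basis, at B3LYP-D3(BJ)/def2-SVP. The halogen's carbon is joined to C5. The bond to ask about at this point is C5-C3, and the two members are about the same in the C5-C3 distance, the mean share of their change in bond order that the two forming bonds have made and the synchronicity, all at the transition state. The other new bond ends at O1, two atoms away from C2, and there the optimised structures differ: O1-C9 at the transition state of the chloro member, 2.21 Å, is longer than that bond at the transition state of the fluoro member, 2.16 Å. Within the chloro member, at the transition state of the chloro member, C5-C3 is further along than O1-C9. As to the place along the path, the transition state is early in both members. At the end of the step, the reaction energy in electronic energy between the separate, relaxed molecules of the two sides at ωB97M-V/def2-TZVP//B3LYP-D3(BJ)/def2-SVP in the gas phase for the chloro member, -31.8 kcal/mol, is lower than that for the fluoro member, -29.5 kcal/mol. At the level of the geometries themselves, the barrier in electronic energy above the separated molecules at B3LYP-D3(BJ)/def2-SVP in the gas phase for the chloro member, 17.3 kcal/mol, is lower than that for the fluoro member, 19.8 kcal/mol.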